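One bond has to be made and one broken in `CS[C:3]([O:1][CH2:5][C:4](C=O)=[CH2:8])=[S:9]>>CS[C:3](=[O:1])[S:9][CH2:8][C:4](C=O)=[CH2:5]`: S9-C8 forms, joining the thiocarbonyl sulfur to the methylene end of the alkene, and O1-C5 breaks, parting the oxygen from the other methylene carbon. The reactant is built around C3, a carbon that bears S9 by a double bond, O1 by a single bond, and a methylthio group. O1 is bonded to the methylene carbon C5, and C5 to C4, the middle carbon of the allyl part. C4 carries an aldehyde group and is double-bonded to the methylene carbon C8. At the saddle point the reacting atoms form a ring of six atoms in a boat shape. In the same step C3-O1 rises to a double bond, which makes C3 a carbonyl carbon in the product, and S9-C3 drops to a single bond, which places S9 between C3 and C8. C4-C8 drops to a single bond and C5-C4 rises to a double bond, and the new alkene of the product ends in C5 as its methylene carbon.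

The numbers of 40 reactions of our own computing, each, as drawn, a [3,3] rearrangement of an O-allylic thiono compound to the S-allylic thiolo compound, drawn as one step, stand together on a card (a summary in numbers, counted over reactions of one class) of this reaction's class; these reactions all start from an O-allylic S-methyl xanthate, N,N-dimethylthionocarbamate, O-methyl thionocarbonate or thionoester, and bear on the allyl part no group, one group on the middle carbon, or two methyl groups on the carbon that bears oxygen or the far end carbon; the card takes, of each reaction, the path that passes through a boat-shaped saddle point. Measured from the minimum at the reactant end of the path, every barrier here is an electronic energy at ωB97M-V/def2-TZVP//B3LYP-D3(BJ)/def2-SVP in the gas phase. Eight of ten barriers of the card lie between 26.7 kcal/mol and 34.3 kcal/mol; the median is 31.5 kcal/mol. As an estimate for a member left out, the median of the others has a mean absolute error of 2.1 kcal/mol; for 65% of the members it lies within two kcal/mol. This reaction's own estimate, made without it, is 31.5 kcal/mol. Computed, this reaction's barrier comes to 25.7 kcal/mol. This reaction's barrier falls under the lower end of the span of eight of ten of the card's barriers. The estimate stands 5.8 kcal/mol too high, which is larger than the 2.1 kcal/mol that the card errs by on the mean. At the saddle point, for S9-C8 eight of ten of the card's reactions have 2.43 Å to 2.67 Å, the card estimates 2.58 Å, and the calculation gives 2.33 Å; for O1-C5 eight of ten of the card's reactions have 1.83 Å to 1.94 Å, the card estimates 1.90 Å, and the calculation gives 1.79 Å.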